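As drawn, each of the two reacting carbons carries a hydroxyl group and one hydrogen, and the reacting nitrogen carries one hydrogen: `[H]/[N:7]=[CH:2]\O.O=[CH:6][OH:5]>>O=[CH:6][NH:7][CH:2](O)[OH:5]`. The steps of one class all share one pattern of changing bonds between the same elements; in this step a carbon-nitrogen bond forms, a carbon-oxygen bond forms, a carbon-oxygen bond breaks and a carbon-nitrogen double bond becomes a single bond; the members are steps that start from two molecules, taken from a public data set and computed anew. The class takes in which changing bonds share an atom and leaves out all else in a structure; in size the members go up to 10 non-hydrogen atoms. One partner, `[H]/[N:7]=[CH:2]\O`, holds a single carbon: C2 is double-bonded to N7 and also bears its hydroxyl group and a hydrogen, while N7 bears one hydrogen and nothing else. The other partner, `O=[CH:6][OH:5]`, is formic acid: C6 bears a carbonyl oxygen, a hydrogen and the hydroxyl oxygen O5, which has a hydrogen of its own. Both molecules are neutral and open-chain, and each brings one carbon to the product. In this step a new N7-C6 bond forms, C6-O5 breaks, a new C2-O5 bond forms and C2-N7 drops to a single bond. The hydroxyl oxygen O5 thus passes from the carbon of the acid to C2. At the saddle point C2, N7, C6 and O5 form a ring of four atoms. In the product, `O=[CH:6][NH:7][CH:2](O)[OH:5]`, N7 links the formyl carbon C6 to C2, and C2 now bears two hydroxyl groups, one of them O5, along with its hydrogen. The geometries come from B3LYP-D3(BJ)/def2-SVP; the barriers, electronic energies in the gas phase, count from the separated molecules. At B3LYP/def2-SVP this step's barrier is 46.0 kcal/mol, at B3LYP-D3(BJ)/def2-SVP 42.5 kcal/mol: a move by -3.5 kcal/mol. Among the 70 steps of its class computed alike the median move is -5.7 kcal/mol; between -7.2 kcal/mol and -4.4 kcal/mol lie eight of ten: this step lies over the upper end of that span. For a next step computed alike expect the barrier at B3LYP-D3(BJ)/def2-SVP within 1.5 kcal/mol of its barrier at B3LYP/def2-SVP plus the class's median: of the steps counted, eight of ten or more bear that out. This step's own barriers, 46.0 kcal/mol at B3LYP/def2-SVP and 42.5 kcal/mol at B3LYP-D3(BJ)/def2-SVP, differ by 3.5 kcal/mol; the sum with the median, 40.3 kcal/mol, is 2.2 kcal/mol off, outside the allowance. The 70 steps counted include this step.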